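I start with what the forecaster could see. It had the drawn structures, the list of bonds that change, the method and the question. It had no number from the calculation. I want to follow it, then check each item.

The structures come before anything else. Partner A is `[CH2:8]=[CH:5][C:7](=[CH2:3])Cl`, which bears C3, C5, C7 and C8, and partner B is `CO[C:2]1=[CH:1]CCC1=O`, which bears C1 and C2. The whole change is `Cl[C:7]([CH:5]=[CH2:8])=[CH2:3].CO[C:2]1=[CH:1]CCC1=O>>CO[C@@:2]12C(=O)CC[C@@H:1]1[CH2:3][C:7](Cl)=[CH:5][CH2:8]2`. Partner A is a chain of four carbons with chlorine on C7. Its ends are C3 and C8. Partner B is a ring of five atoms with a ketone. C2 carries the methoxy group and sits next to the carbonyl carbon. C1 is the other alkene carbon. Two bonds form. C3-C1 forms, and C8-C2 forms. C5-C7 rises to a double bond, while C1-C2, C3-C7 and C5-C8 drop to single bonds. The reacting atoms make a ring of six at the transition state, and the arrangement is exo.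

Now the forecast. The forecaster reasoned that C1 is the open, electrophilic end of the enone. It expected C3-C1 to be the more developed of the two new bonds. The forecaster argued that C2 is hemmed in by the methoxy group and the carbonyl neighbour. It thought that the donor oxygen makes C2 less electrophilic, so C8-C2 should trail, but that premise is probably mistaken, as the oxygen's donation goes mainly to C1. Both bonds were still expected to form in a single transition state, with unequal lengths.

For the barrier, the forecaster judged the enone to be an ordinary dienophile. It reasoned that the methoxy group feeds electron density into the double bond and resists the approach of C8. It thought that the chlorine pulls mildly on the diene, so the pairing should be poorer than that of a plain enone with a plain diene. On position, the forecaster pictured both forming bonds beyond their final lengths but the ring already organised. It concluded that the transition state would be central.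

Now I go through the calculation, item by item. I take the geometry of the saddle point and begin at C1. The optimised structure has C3-C1 measuring 1.98 Å at the transition state. The forecast of 2.15 Å for C3-C1 was 0.17 Å too long. Then the quaternary end. There the same structure shows C8-C2 measuring 2.81 Å. For this contact, the forecast of 2.45 Å for C8-C2 was 0.36 Å too short.

What moves in the imaginary mode? The saddle point has a single imaginary frequency of 489i cm-1, and of the stretching of the two forming bonds in the imaginary mode, C3-C1 makes up 94%.

Next the energy. I need a convention before I name one: what follows is electronic energy at PBE0-D3(BJ)/def2-SVP on geometries from B3LYP-D3(BJ)/def2-SVP in the gas phase wherever nothing else is named, with each barrier counted from the separated molecules. I look at the split before the barrier itself. At the level of the geometry, the 16.9 kcal/mol of electronic energy to distort partner A, the 12.0 kcal/mol of electronic energy to distort partner B and the electronic interaction energy of -17.0 kcal/mol between them add up to the barrier of 11.9 kcal/mol in electronic energy above the separated molecules at B3LYP-D3(BJ)/def2-SVP in the gas phase. Then the number that was asked for. The climb comes out as a barrier of 10.6 kcal/mol in electronic energy above the separated molecules at PBE0-D3(BJ)/def2-SVP//B3LYP-D3(BJ)/def2-SVP in the gas phase. On the height, the blind forecast of 20.0 kcal/mol for the barrier in electronic energy above the separated molecules at PBE0-D3(BJ)/def2-SVP//B3LYP-D3(BJ)/def2-SVP in the gas phase was 9.4 kcal/mol too high.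

What remains is where the saddle point lies along the path. I need bond orders for that, and a definition: by bond order is meant the Wiberg bond order in the IAO basis, by charge the IAO charge, at B3LYP-D3(BJ)/def2-SVP. In these terms C3-C1 stands at 51% of its change in bond order at the transition state, while C8-C2 stands at 14% of its change in bond order. I also note that on average the two forming bonds stand at 33% of their change in bond order. As to the position, the blind forecast that the transition state would be central does not hold: the transition state is early. With the geometries unchanged, a better level, ωB97M-V/def2-TZVP, gives this step a barrier of 21.2 kcal/mol.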